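What has to happen to the atoms in `Cc1ccc[n:2]c1.C[C:7](=[O:6])[O:1][OH:3]>>Cc1ccc[n+:2]([O-:3])c1.C[C:7]([OH:6])=[O:1]`, and how high is the barrier of this step?

N2-O3 and H3-O6 have to be made, and O3-H3 and O3-O1 have to be broken. As drawn, from left to right, this step is an oxidation of a pyridine at nitrogen to its N-oxide by a peracid. The pyridine is a six-membered ring with N2 as its one nitrogen, uncharged and bonded to two ring carbons. A methyl group stands on a ring carbon, with one ring carbon between that carbon and N2. The peracid is peracetic acid: C7 carries a methyl group, a double bond to O6 and a single bond to O1. O1 is joined to O3, and O3 bears H3. O3, the terminal oxygen of that chain, is the atom that N2 takes up. In the new ring compound, N2 bears O3 and a positive formal charge, and O3 bears a negative formal charge. The other product is acetic acid: O1-C7 rises to a double bond, C7-O6 drops to a single bond, and O6 now bears the former H3.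

Both barriers are electronic energies in the gas phase, counted from the separated molecules, on geometries from B3LYP-D3(BJ)/def2-SVP. Between B3LYP-D3(BJ)/def2-SVP and B3LYP-D3(BJ)/def2-TZVP this step's barrier moves by +1.2 kcal/mol: from 11.7 kcal/mol to 12.9 kcal/mol. Computed alike, 58 steps of its class show a median move of +1.5 kcal/mol; the middle eight tenths reach from +1.1 kcal/mol to +3.0 kcal/mol: this step lies inside that span. For a next step computed alike, put the B3LYP-D3(BJ)/def2-TZVP barrier at the B3LYP-D3(BJ)/def2-SVP barrier plus the class's median, allowance 1.5 kcal/mol: no fewer than eight of ten counted steps lay within the allowance. Taken as it is, this step's barrier at B3LYP-D3(BJ)/def2-SVP misses the one at B3LYP-D3(BJ)/def2-TZVP by 1.2 kcal/mol; with the median added it reads 13.2 kcal/mol and misses by 0.3 kcal/mol: within the allowance. This step belongs to the 58 steps counted.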